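`FC(F)(F)c1cc[c:9](=[O:2])[nH:1]n1.[OH2:4]`

How does one water molecule carry a hydrogen from N1 over to O2 in this ring, and how high is the barrier on the way?

Let us begin at the reactant end of the path and read all we can from the drawing. The reaction is `FC(F)(F)c1cc[c:9](=[O:2])[nH:1]n1.[OH2:4]>>FC(F)(F)c1cc[c:9]([OH:2])[n:1]n1.[OH2:4]`. As drawn, from left to right, this step is a tautomerisation by a 1,3-proton shift over one relay molecule.

On the left stands a six-membered ring with two neighbouring nitrogens. N1 carries H1. C9 is joined to N1 and doubly bonded to O2, and the trifluoromethyl group stands on the ring carbon next to the other nitrogen. The other reactant is one water molecule, whose oxygen O4 holds H4.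

Now read the right-hand side. O2 carries the former H4, N1 holds only its ring bonds, and the water on that side holds the former H1 on O4. Two bonds form, H1-O4 and O2-H4, and two break, H1-N1 and O4-H4. C9-O2 drops to a single bond. H1 is the hydrogen that travels from N1 to O4, and H4 the one that travels from O4 to O2, with O4 as the relay between them. What remains open we take up as the path reaches it.

For the numbers to come, energies are given in electronic energy at B3LYP-D3(BJ)/ma-def2-SVP (with p functions on hydrogen) in a conductor-like polarizable continuum model of water, unless something else is named, and a barrier is counted from the complex of the two partners; the geometries were optimised in that medium too. Charges are IAO charges and bond orders are Wiberg bond orders in the IAO basis.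

Start with the two hydrogens, H1 and H4, and the atoms on each side of them: N1 and O4 for H1, O4 and O2 for H4. The point at 4% of the stretch of the path in which the bonds change has an electronic energy at B3LYP-D3(BJ)/ma-def2-SVP (with p functions on hydrogen) in a conductor-like polarizable continuum model of water of 1.5 kcal/mol above the complex of the two partners, with 1.75 Å for H1-O4 (bond order 0.10), 1.71 Å for O2-H4 (0.12), 1.04 Å for H1-N1 (0.77), 0.99 Å for O4-H4 (0.75).

Where does the transition state lie? 54% of the stretch of the path in which the bonds change lies before the transition state.

How far have the four bonds come there? The four forming and breaking bonds have made 52% of their change in bond order at the transition state, on average: by that measure (under 40% early, over 60% late) it is central; where it lies on the way, in per cent of the stretch, is another measure.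

Which of the new bonds, H1-O4 or O2-H4, has come further at that saddle point? H1-O4 is further along than O2-H4 at the transition state.

How high is the barrier? The profile along the path has a 17.0 kcal/mol barrier in electronic energy above the complex of the two partners at B3LYP-D3(BJ)/ma-def2-SVP (with p functions on hydrogen) in a conductor-like polarizable continuum model of water. Next to it stands an 18.2 kcal/mol barrier in electronic energy above the complex of the two partners at ωB97M-V/def2-TZVP//B3LYP-D3(BJ)/ma-def2-SVP (with p functions on hydrogen) in a conductor-like polarizable continuum model of water.

Do H1-N1 and H1-O4 change together or one after the other, and what of O2-H4 and O4-H4? Along the path H1-O4 and H1-N1 change together, and along the path O2-H4 and O4-H4 change together. The path runs in one stage.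

Now turn to O2-H4 and H1-N1 once more. The point at 76% of the stretch of the path in which the bonds change has an electronic energy at B3LYP-D3(BJ)/ma-def2-SVP (with p functions on hydrogen) in a conductor-like polarizable continuum model of water of 10.7 kcal/mol above the complex of the two partners, with 1.01 Å for H1-O4 (bond order 0.68), 1.03 Å for O2-H4 (0.64), 1.63 Å for H1-N1 (0.19), 1.49 Å for O4-H4 (0.22). The path goes on beyond the point at 76% of that stretch: the energy there is still 3.1 kcal/mol above the minimum at the product end of the path. The step has a reaction energy of 7.6 kcal/mol in electronic energy between the minima at the two ends of the path at B3LYP-D3(BJ)/ma-def2-SVP (with p functions on hydrogen) in a conductor-like polarizable continuum model of water.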